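On the left of `CC(=O)[C:6]#[N+:2][O-:7].CC(C)N(C)[C:4]#[N:8]>>CC(=O)[c:6]1[n:2][o:7][c:4](N(C)C(C)C)[n:8]1` stand two molecules with a triple bond each. In the left-hand molecule, C6 carries an acetyl group and is triply bonded to N2. N2 bears the formal positive charge and is joined to O7, which bears the formal negative charge. The acetyl group therefore sits directly on a reacting carbon, with its carbonyl carbon bonded to C6. In the partner, C4 is triply bonded to N8 and carries an amino nitrogen, and that nitrogen holds a methyl group and an isopropyl group. N8 carries no substituent: it is the terminal atom of the cyano group.

The step drawn here, read from left to right, is a 1,3-dipolar cycloaddition of a nitrile oxide to a nitrile.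

On the right, C6 is bonded to N8 and O7 is bonded to C4, while C6 keeps the acetyl group and C4 keeps the amino group. Two bonds form, C6-N8 and O7-C4. The ring on the right has five atoms: C6, N2, O7, C4 and N8.

From here on the account needs numbers from the calculation. The level is B3LYP-D3(BJ)/def2-SVP in the gas phase and the energies are given in electronic energy, unless something else is named; a barrier is counted from the complex of the two partners. Bond orders are Wiberg bond orders in the IAO basis and charges are IAO charges.

Along the way from the two partners to the ring, where does the transition state lie? The transition state lies at 25% of the stretch of the path in which the bonds change.

How high does it stand? The calculation gives a barrier in electronic energy above the complex of the two partners at B3LYP-D3(BJ)/def2-SVP in the gas phase that comes to 16.6 kcal/mol. Right beside it stands a barrier in electronic energy above the complex of the two partners at ωB97M-V/def2-TZVP//B3LYP-D3(BJ)/def2-SVP in the gas phase that comes to 18.6 kcal/mol.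

How far have the two forming bonds come at that point? The two forming bonds have made 20% of their change in bond order at the transition state, on average: by that measure (under 40% early, over 60% late) it is early; where it lies on the way, in per cent of the stretch, is another measure.

Do C6-N8 and O7-C4 change together, or one after the other? Along the path C6-N8 changes before O7-C4. C6-N8 is half changed at 39% of the stretch of the path in which the bonds change, and O7-C4 is half changed at 70% of that stretch. Along the path the bonds change in one stage.

The atoms to watch on the way through are C6 with N8 and O7 with C4: at 51% of the stretch of the path in which the bonds change the electronic energy at B3LYP-D3(BJ)/def2-SVP in the gas phase is 3.5 kcal/mol above the complex of the two partners, with C6-N8 at 1.59 Å (bond order 0.85), O7-C4 at 2.24 Å (0.34).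

O7 and C4 are the pair to read once more, with C6 and N8 beside them: at 97% of that stretch the energy is -37.1 kcal/mol, with C6-N8 at 1.39 Å (bond order 1.19), O7-C4 at 1.48 Å (0.98).

At 97% of that stretch the path is not yet at its end: the energy there lies 13.5 kcal/mol above the minimum at the product end of the path. The step has a reaction energy of -50.6 kcal/mol in electronic energy between the minima at the two ends of the path at B3LYP-D3(BJ)/def2-SVP in the gas phase.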